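Let's begin with a simple question: what could our forecaster see, and what not? You have to picture someone holding the structures and the list of changing bonds, with none of the energies or distances that the calculation found. Here is the step that person saw: `COc1c[c:1]([cH:2][c:4]2N/C(C(=O)c21)=C\c1c(cccc1C)C)OC.[CH3:3]>>O=C1C2[C:4]([C@@H:2]([CH3:3])[C:1](OC)=CC=2OC)N/C1=C\c1c(cccc1C)C`

Now read the structures as you would at the board. C2 carries a hydrogen and sits between C1, which bears a methoxy group, and C4, which bears the ring nitrogen. C3 is the carbon of the methyl radical. The new bond is C2-C3. In the product, C2 carries the methyl group, and C1-C2 and C2-C4 are drawn as single bonds.

The step is an attack of a small carbon radical at a carbon of a six-membered aromatic ring.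

So what should a methyl radical meet at C2? The forecaster reasoned that the ring would give up its aromatic character, and it expected a barrier even with a new carbon-carbon bond on offer. The forecaster reasoned that the unpaired electron would spread over C1, C4 and the other methoxy-bearing carbon. The forecaster thought the lone-pair donors on those three carbons would stabilise the radical. The ring nitrogen should give further help at C4. The forecaster judged the direct effect of the carbonyl group to be small. The forecaster assumed a nearly neutral methyl radical, so it expected no strong polar acceleration. Only part of the added stability should reach the transition state.

And the height? The forecaster expected a barrier slightly below that of methyl addition to plain benzene. The forecaster expected the forming C2-C3 bond to be long at the saddle point, and it thought this usual for methyl additions to arenes.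

Now you can turn to the calculation. Counting starts at the separate molecules, in gas-phase electronic energy. The source of both energies and geometries is a neural network potential, OrbMol v2.

What do the two sides of the step give you? This addition carries a -16.8 kcal/mol reaction energy between the separate, relaxed molecules of both sides.

How high is the barrier, then? The computation gives a barrier of 8.4 kcal/mol. The blind forecast of 7.0 kcal/mol for the barrier was 1.4 kcal/mol too low. The barrier rests on one starting conformer.

Next, look at the ring. The computed structures have a C2-C4 distance of 1.38 Å at the reactant end of the path, then C2-C4 at 1.41 Å in the transition structure, then C2-C4 at 1.49 Å in the path's last minimum. The neighbouring ring bond shows C1-C2 at 1.39 Å at the start of the path, then C1-C2 at 1.41 Å in the transition state, then C1-C2 at 1.50 Å at the product end of the path.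

And the new bond? The product has C2-C3 at 1.54 Å in the path's last minimum, and the saddle point has C2-C3 measuring 2.18 Å in the transition structure. The guess of 2.30 Å for C2-C3 turned out 0.12 Å too long. The potential imitates ωB97M-V/def2-TZVPD. To agree with DFT on similar steps, the energy of the separated reactants was raised by four tenths of a kcal/mol.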